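`C/[N:9]=[N+:4](\C)[N-:1]C(=O)C(F)(F)F.FC[C:6]#[CH:5]`

Notes to self on this series of five. Five atoms make up the ring in which the bonds change: N1, N4 and N9 from one partner, C5 and C6 from the other. The trifluoroacetyl member, as drawn: `C/[N:9]=[N+:4](\C)[N-:1]C(=O)C(F)(F)F.FC[C:6]#[CH:5]>>C[N:9]1[N:4](C)[N:1](C(=O)C(F)(F)F)[CH:5]=[C:6]1CF`. Every member has this same skeleton. The open chain N9, N4, N1 carries a formal plus on N4 and a formal minus on N1, with a double bond between N9 and N4. The other partner is always `[CH:5]#[C:6]CF`, with hydrogen on C5 and the fluoromethyl group on C6. Two bonds form: N9-C6 and N1-C5. N9-N4 drops to a single bond, and the triple bond C6-C5 ends up as a double bond. The product is a neutral ring, here `C[N:9]1[C:6](CF)=[CH:5][N:1](C(=O)C(F)(F)F)[N:4]1C`, and N4 and N9 keep their methyl groups in all five members.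

What differs is the group on N1. That group sits directly on a reacting atom, one of the two ends of the chain that take a new bond. Going through the members: trifluoroacetyl `C/[N:9]=[N+:4](\C)[N-:1]C(=O)C(F)(F)F`, cyclopropyl `C/[N:9]=[N+:4](\C)[N-:1]C1CC1`, methoxycarbonyl `C/[N:9]=[N+:4](\C)[N-:1]C(=O)OC`, ethyl `CC[N-:1]/[N+:4](C)=[N:9]/C`, acetyl `C/[N:9]=[N+:4](\C)[N-:1]C(C)=O`. Three of them, trifluoroacetyl, methoxycarbonyl and acetyl, put a carbonyl carbon on N1; behind that carbon stand a trifluoromethyl group, a methoxy group and a methyl group, in that order. The other two, cyclopropyl and ethyl, put a saturated carbon on N1: one belongs to a three-membered carbon ring, the other to a plain two-carbon chain. The reacting atoms form a ring of five at the transition state in every member, and the carbonyl three against the saturated two is the grouping the drawings offer.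

Two things are open. How high is the barrier in each member? And which other quantity changes along with it?

Energies now, with the convention stated once: what follows is electronic energy at ωB97M-V/def2-TZVP on geometries from B3LYP-D3(BJ)/def2-SVP in the gas phase wherever nothing else is named, with each barrier counted from the separated molecules. Across the group, in rising order of the barrier in electronic energy above the separated molecules at ωB97M-V/def2-TZVP//B3LYP-D3(BJ)/def2-SVP in the gas phase: the methoxycarbonyl member, 9.7 kcal/mol, and the acetyl member, 10.5 kcal/mol, and the trifluoroacetyl member, 10.6 kcal/mol, about the same; the cyclopropyl member, 14.0 kcal/mol; the ethyl member, 16.1 kcal/mol. That comes to a range of 6.4 kcal/mol between the lowest and the highest value of the barrier in electronic energy above the separated molecules at ωB97M-V/def2-TZVP//B3LYP-D3(BJ)/def2-SVP in the gas phase in the series.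

Start the search with the reaction energy. In rising order of the reaction energy in electronic energy between the separate, relaxed molecules of the two sides at ωB97M-V/def2-TZVP//B3LYP-D3(BJ)/def2-SVP in the gas phase: the acetyl member, -67.2 kcal/mol; the methoxycarbonyl member, -65.0 kcal/mol; the trifluoroacetyl member, -62.8 kcal/mol; the cyclopropyl member, -58.9 kcal/mol; the ethyl member, -56.4 kcal/mol. Does the reaction energy go along with the barrier here? Among the five members, in every pair that differs in both, the lower barrier in electronic energy above the separated molecules at ωB97M-V/def2-TZVP//B3LYP-D3(BJ)/def2-SVP in the gas phase goes with the lower reaction energy between the separate, relaxed molecules of the two sides.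

Next up, atom by atom, the ring itself. A convention for everything from here on: bond orders are Wiberg bond orders in the IAO basis and charges are IAO charges, at B3LYP-D3(BJ)/def2-SVP. Which charge does N9 carry in each member? In rising order of the charge on N9 at the transition state: the ethyl member, -0.26 e, and the cyclopropyl member, -0.25 e, about the same; the acetyl member, -0.19 e, and the methoxycarbonyl member, -0.19 e, and the trifluoroacetyl member, -0.19 e, about the same. Does the charge on N9 go along with the barrier here? Among the five members, in every pair that differs in both, the lower barrier in electronic energy above the separated molecules at ωB97M-V/def2-TZVP//B3LYP-D3(BJ)/def2-SVP in the gas phase goes with the less negative charge on N9 at the transition state; in one further pair the barrier differs though that charge does not.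

Then N1, the atom that carries the varied group. In rising order of the charge on N1 at the transition state: the acetyl member, -0.27 e, and the methoxycarbonyl member, -0.27 e, about the same; the ethyl member, -0.24 e, and the trifluoroacetyl member, -0.24 e, and the cyclopropyl member, -0.23 e, about the same. On to C5, the terminal carbon of the partner, which bonds to N1. The carbonyl three show C5 with a charge of -0.16 e at the transition state of the trifluoroacetyl member, C5 with a charge of -0.18 e at the transition state of the methoxycarbonyl member and C5 with a charge of -0.19 e at the transition state of the acetyl member. The saturated two show C5 with a charge of -0.21 e at the transition state of the cyclopropyl member and C5 with a charge of -0.21 e at the transition state of the ethyl member. Does the charge on C5 go along with the barrier here? Among the five members, in every pair that differs in both, the lower barrier in electronic energy above the separated molecules at ωB97M-V/def2-TZVP//B3LYP-D3(BJ)/def2-SVP in the gas phase goes with the less negative charge on C5 at the transition state; in three further pairs the barrier differs though that charge does not.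

Now the forming bonds themselves. How far have they come at the saddle point? The transition state is early in all five members. Member by member, the two forming bonds have made 31% of their change in bond order on average at the transition state of the trifluoroacetyl member, and the two forming bonds have made 31% of their change in bond order on average at the transition state of the methoxycarbonyl member. Then the two forming bonds have made 30% of their change in bond order on average at the transition state of the acetyl member. On the saturated side, the two forming bonds have made 33% of their change in bond order on average at the transition state of the cyclopropyl member, and the two forming bonds have made 33% of their change in bond order on average at the transition state of the ethyl member.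

How evenly do the two bonds share that change? The carbonyl three show a synchronicity of 0.96 at the transition state of the trifluoroacetyl member, a synchronicity of 0.92 at the transition state of the methoxycarbonyl member and a synchronicity of 0.92 at the transition state of the acetyl member. The saturated two show a synchronicity of 0.90 at the transition state of the cyclopropyl member and a synchronicity of 0.88 at the transition state of the ethyl member. For the trifluoroacetyl member in particular, N1-C5 and N9-C6 are about equally far along at the transition state of the trifluoroacetyl member.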